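The bonds to be made and broken in `C[Si-:3](C)[S@@H+:5]Cc1ccccc1Cl>>C[SiH:3](C)[S:5]Cc1ccccc1Cl` are two: Si3-H5 forms and S5-H5 breaks. As drawn, from left to right, this step is a shift of a hydrogen from sulfur to silicon in the Lewis adduct of a silylene with a single thiol molecule, the second half of the insertion into the S-H bond, computed in the gas phase. The reactant carries a pair of formal charges on adjacent atoms. Si3 is the negative end: it bears two methyl groups and a single bond to S5, three bonds in all. S5 is the positive end: besides Si3 it bears H5 and a methylene carbon, three bonds as well. That methylene group leads to a benzene ring with a chlorine atom on the ring carbon next to the point of attachment. Si3 and S5 are directly bonded, so H5 passes between two neighbouring atoms. In the product the new bond is Si3-H5: Si3 is a neutral silicon with four bonds, and S5 a neutral sulfur with two, one to Si3 and one to the methylene carbon. Geometries from B3LYP-D3(BJ)/def2-SVP; on them electronic energies in the gas phase, barriers from the reactant at its lowest located minimum. 12.6 kcal/mol at B3LYP-D3(BJ)/def2-SVP, 16.5 kcal/mol at ωB97M-V/def2-TZVP: this step's barrier moves by +3.9 kcal/mol between the two. Computed alike, 141 steps of its class show a median move of +3.7 kcal/mol; between +2.9 kcal/mol and +4.8 kcal/mol fall eight of ten moves: this step lies inside that span. For a next step computed alike expect the barrier at ωB97M-V/def2-TZVP within 1.1 kcal/mol of its barrier at B3LYP-D3(BJ)/def2-SVP plus the class's median: eight of ten or more of the counted steps lay inside. On this step itself the barrier at B3LYP-D3(BJ)/def2-SVP lies 3.9 kcal/mol from the one at ωB97M-V/def2-TZVP; the median added brings it to 16.3 kcal/mol, 0.2 kcal/mol away: within the allowance. This step does not belong to the 141 steps counted.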